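How high is the barrier in `Br/[CH:1]=[CH:4]/[CH:7]=[CH2:3].CO/[CH:9]=[CH:5]/C#N>>CO[C@H:9]1[C@@H:1](Br)[CH:4]=[CH:7][CH2:3][C@@H:5]1C#N`, and what does its transition state look like?

At first sight the forecaster thought the alkene would act as a push-pull partner, with a methoxy group on C9 and a cyano group on C5. It reasoned, mistakenly, that the cyano group would make C5 the more electrophilic carbon, when in fact that group makes the far carbon, C9, the more electrophilic one. The forecaster expected the bromine on C1 to be a weak donor that would put the larger orbital coefficient on the far end of the chain, at C3. It concluded that C3-C5 should be the shorter of the two new bonds at the transition state. The forecaster reasoned that C1-C9, between the two substituted carbons, should stay clearly stretched. For the height of the climb, it argued that the methoxy group would partly cancel the effect of the cyano group. It assumed that the bromine would give the chain no strong activation either. The forecaster therefore expected a barrier in enthalpy somewhat above that of a simple diene with an acceptor-substituted alkene. It pictured the transition state as central.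

Now let us go through the calculation, one item at a time, and begin with what the step is. The step drawn here, read from left to right, is a Diels-Alder reaction. Partner A is `[CH2:3]=[CH:7]/[CH:4]=[CH:1]/Br`, which bears C1, C3, C4 and C7, and partner B is `CO/[CH:9]=[CH:5]/C#N`, which bears C5 and C9. Read the drawing with me. A new bond links C3 to C5 and another links C1 to C9, and the product is a six-membered ring with bromine on C1, the methoxy group on C9 and the cyano group on C5. C7-C4 rises to a double bond, while C3-C7, C4-C1 and C5-C9 each drops to a single bond.

Let us look at the top of the path. The saddle point carries a single imaginary frequency of 534i cm-1. Its optimised structure has a C3-C5 distance of 2.19 Å at the transition state. The forecast of 2.15 Å for C3-C5 was 0.04 Å too short, which counts as a hit. For the other new bond the structure has a C1-C9 distance of 2.25 Å. The forecast of 2.45 Å for C1-C9 was 0.20 Å too long. For scale, the path closes with a C3-C5 distance of 1.54 Å at the product end of the path and a C1-C9 distance of 1.53 Å.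

How far have these bonds come at that point? For the bond orders, the bond orders are of Wiberg's kind, in the IAO basis and the charges are IAO charges, at B3LYP-D3(BJ)/def2-SVP. The structure shows C3-C5 with a bond order of 0.40 at the transition state and C1-C9 with a bond order of 0.34. On partner A it shows C7-C4 with a bond order of 1.40, C3-C7 with a bond order of 1.47 and C4-C1 with a bond order of 1.45. On partner B it shows C5-C9 with a bond order of 1.33. Now compare each new bond with its final state. C3-C5 has made 41% of its change in bond order, and C1-C9 has made 35% of its change in bond order. The two forming bonds have made 38% of their change in bond order on average. The saddle point also has a synchronicity of 0.93 at the transition state. The blind forecast that the transition state would be central does not hold: this is an early transition state.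

That brings us to the energies. The level is ωB97M-V/def2-TZVP//B3LYP-D3(BJ)/def2-SVP in the gas phase, the energies are given in enthalpy and a barrier is counted from the separated molecules, unless something else is named. What does it take to bring the two molecules into this shape? The 22.6 kcal/mol of electronic energy to distort partner A, the 14.8 kcal/mol of electronic energy to distort partner B and the electronic interaction energy of -20.6 kcal/mol between them add up to the barrier of 16.8 kcal/mol in electronic energy above the separated molecules at B3LYP-D3(BJ)/def2-SVP in the gas phase. And the frontier orbitals? The gap from the HOMO of partner A to the LUMO of partner B at B3LYP-D3(BJ)/def2-SVP, 5.4 eV, and the gap from the HOMO of partner B to the LUMO of partner A at B3LYP-D3(BJ)/def2-SVP, 5.5 eV, are about the same. Now a continuum around the molecules. The barrier, counted from the separated molecules, rises by 1.7 kcal/mol on the way from the gas phase into the SMD (solvation model based on density) continuum model of acetonitrile, at B3LYP-D3(BJ)/def2-SVP, in electronic energy. Across the whole step the calculation reaches a reaction energy of -38.4 kcal/mol between the separate, relaxed molecules of the two sides, in enthalpy at ωB97M-V/def2-TZVP//B3LYP-D3(BJ)/def2-SVP in the gas phase. That leaves the question you asked at the start, the climb itself. On the geometries optimised at B3LYP-D3(BJ)/def2-SVP, the saddle point's and those of the minima on both sides, the barrier in enthalpy above the separated molecules in the gas phase comes to 17.4 kcal/mol at B3LYP-D3(BJ)/def2-SVP, 28.8 kcal/mol at B3LYP/6-31G(d), 18.3 kcal/mol at PBE0-D3(BJ)/def2-TZVP, 25.1 kcal/mol at ωB97X-D/def2-TZVP and 23.0 kcal/mol at ωB97M-V/def2-TZVP. The blind forecast of 26.0 kcal/mol for the barrier in enthalpy above the separated molecules at ωB97M-V/def2-TZVP//B3LYP-D3(BJ)/def2-SVP in the gas phase was 3.0 kcal/mol too high.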